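A: Take `N[CH:9]=[CH2:6].NO[CH:3]=O>>NO[C:3](=O)[CH2:6][CH2:9]N`. C9-H3 forms, C6-C3 forms and C3-H3 breaks. C6-C9 drops to a single bond. Now take `C=[CH:8][CH:7]=O.N/[CH:5]=[CH:1]\N>>C=[CH:8][C@@H:5](N)[C@@H:1](N)[CH:7]=O`. C1-C7 forms, C5-C8 forms and C7-C8 breaks. C1-C5 drops to a single bond.

B: Go back to the first drawing and name the groups on C9 and C3.

A: `N[CH:9]=[CH2:6]` is an alkene of two carbons. C9 bears an amino group and one hydrogen, and C6 is a methylene end. `NO[CH:3]=O` is a formyl ester. C3 holds H3, a double-bonded oxygen and a single-bonded oxygen, and the single-bonded oxygen carries an amino group of its own.

B: H3 moves from the formyl carbon to the carbon with the amino group, then.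

A: Yes, from C3 to C9. In `NO[C:3](=O)[CH2:6][CH2:9]N` C3 is joined to C6, which is now a methylene link inside a chain. C9 has two hydrogens, the former H3 among them, beside its amino group. The ester group, with its oxygen-nitrogen link, is there at the start and at the end. What is new is a chain of three carbons, C3, C6 and C9, with an amino group at one end and the ester oxygens at the other. At the saddle point the reacting atoms C3, H3, C9 and C6 make up a ring of four.

B: Do the same for C7 and C8 in the second drawing.

A: `C=[CH:8][CH:7]=O` is an aldehyde with a vinyl group. C7 is the formyl carbon, with one hydrogen and a double-bonded oxygen. C8 is tied to C7 by a single bond and to a terminal methylene by a double bond. `N/[CH:5]=[CH:1]\N` is again an alkene of two carbons, C5 and C1, and each of them bears an amino group and one hydrogen; the two amino groups are drawn on the same side of the double bond.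

B: C7-C8 breaks; say where the formyl group and the vinyl group end up.

A: In `C=[CH:8][C@@H:5](N)[C@@H:1](N)[CH:7]=O` the vinyl group hangs on C5 through C8, and the formyl group hangs on C1 through C7. C5 and C1 stand between the two groups that were neighbours at the start. Each keeps its amino group and its hydrogen, and each is drawn as a stereocentre. Every hydrogen stays on the atom that held it. The reacting atoms C1, C7, C8 and C5 make up a ring of four at the saddle point.

B: Compare the two formyl carbons.

A: Alike in both drawings: an alkene with an amino group meets a molecule with a formyl group, the alkene's double bond becomes a single bond, and the formyl carbon gains a bond to an alkene carbon. Unlike: the formyl carbon of the ester gives up its hydrogen, and the formyl carbon of the aldehyde gives up its vinyl neighbour and keeps its hydrogen. The ester's partner has one amino group, the aldehyde's partner two. The second product keeps a carbon-carbon double bond and has two stereocentres; the first product has neither.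

B: Count the bonds to hydrogen, group by group.

A: In the first reaction the alkene has five, two of them in the amino group, and the ester has three, two in its amino group and one on the formyl carbon. In the second reaction the aldehyde has four, all on carbon, and the diamino alkene has six, four of them in the amino groups. Set side by side, one or more of the bonds that form or break in the first reaction end at a hydrogen atom, in the second reaction none does; both start from two molecules and end as one.

B: Go on to the four-membered saddle points, the one holding H3 to begin with.

A: All barriers here stand at ωB97M-V/def2-TZVP on geometries from B3LYP-D3(BJ)/def2-SVP in the gas phase; each barrier is counted from the separated molecules. A frequency calculation at B3LYP-D3(BJ)/def2-SVP gives the zero-point and thermal terms; the temperature is 298.15 K. For the first reaction, in kcal/mol: 48.1 in electronic energy, 48.4 with zero-point energy, 47.1 as an enthalpy, 60.9 as a free energy (harmonic, 1 atm), 59.1 as a free energy (low modes after Grimme, 1 M). From electronic energy to free energy, the second reaction's barrier in kcal/mol reads 43.3 (electronic energy), 45.2 (zero-point energy added), 43.7 (enthalpy), 58.6 (free energy, harmonic, 1 atm), 56.8 (free energy, low modes after Grimme, 1 M).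

B: Each formyl carbon meets its alkene from a separate molecule.

A: Moving the standard state from 1 atm to 1 M lowers both free-energy barriers by 1.9 kcal/mol at 298.15 K (RT ln 24.46): in each reaction two molecules become one saddle point. Apart from the standard state, the last step moves the first reaction's barrier by about 0.0 and the second's by about +0.1 kcal/mol: the low modes' treatment after Grimme.

B: Set the ester's formyl hydrogen transfer against the aldehyde's vinyl transfer.

A: With the hydrogen transfer next to the carbon-only ring, in electronic energy the first reaction's barrier is the higher by 4.8 kcal/mol, in free energy (low modes after Grimme, 1 M) by 2.3 kcal/mol: the gap has shrunk by 2.5 kcal/mol.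

B: C3-H3 breaks and C9-H3 forms, and both end at H3.

A: Computed for the two saddle points, zero-point energy shifts the first reaction's barrier by +0.3 and the second reaction's by +1.9 kcal/mol; 1.6 kcal/mol lies between the two steps, and the lower one is the first reaction's. Beside the hydrogen tallies read off the drawings, the first reaction has eight modes above 2,500 cm-1 in the two separate molecules and seven at the saddle point; the second has ten and ten; in both the first count equals the number of bonds to hydrogen atoms. In the calculation the modes above 2,500 cm-1 move the first reaction's barrier by -4.9 and the second's by -0.6 kcal/mol: the first reaction's part is the lower by 4.3 kcal/mol; all other modes together move the first's by +5.2 and the second's by +2.5 kcal/mol. As in 72 of 100 pairs of this kind, the reaction with a hydrogen among the atoms whose bonds form or break has the lower zero-point step.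

B: Place the carbon-to-carbon move of H3 among its kin.

A: Among the 275 reactions from two molecules, where a hydrogen goes from carbon to carbon, the zero-point step has a median of -0.4 and its first and last tenth at -1.3 and +0.4 kcal/mol: the first reaction's, +0.3 kcal/mol, lies between these two tenths. Turning to the ring of C1, C7, C8 and C5, the second reaction's zero-point step, +1.9 kcal/mol, lies between the first and the last tenth of the 346 reactions from two molecules with no hydrogen among the atoms whose bonds form or break, whose changing bonds close a ring of four: median +1.3, first and last tenth +0.5 and +2.3 kcal/mol.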